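Question: for the rearrangement `[H]/N=[C:8](\C)[C:3](=C)/[C:7](N)=[N:9]/N>>[H]/N=[C:8](\C)[N:9](N)[C:7](N)=[C:3]=C`, which bonds change, where on the path does the transition state lie, how high is the barrier, and how far have the two main bond changes come at the top?

Answer. Begin at the reactant end of the path with the structure `[H]/N=[C:8](\C)[C:3](=C)/[C:7](N)=[N:9]/N`. C3 is the middle carbon of the chain. It carries a terminal methylene group through a double bond, and it holds two single bonds, one to C8 and one to C7. C8 is the carbon of the imine group and also bears a methyl group. C7 bears an amino group and is drawn with a double bond to N9, and N9 in turn carries an amino group of its own. In the reactant there is no bond between C8 and N9.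

The product is `[H]/N=[C:8](\C)[N:9](N)[C:7](N)=[C:3]=C`. Here C8, with its imine nitrogen and its methyl group intact, sits on N9. C3 keeps the methylene group and is now drawn with a double bond to C7 as well, so C3 is the middle atom of two cumulated double bonds. Reading the two drawings side by side gives the list of changes. C8-N9 forms. C3-C8 breaks. C7-C3 rises to a double bond. C7-N9 drops to a single bond. The imine carbon therefore moves from C3 to N9, across C7. The four reacting atoms C3, C7, N9 and C8 close a ring of four atoms at the transition state.

Two conventions are needed for the walk along the path. For the bonds, by bond order is meant the Wiberg bond order in the IAO basis, by charge the IAO charge. For the energies, barriers are counted from the minimum at the reactant end of the path; unless something else is named they are given in electronic energy, in the gas phase, at B3LYP-D3(BJ)/def2-SVP.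

Where does the top of the path lie, and what do the two bonds at C8 look like there? The atoms to watch are C8 and its two partners, N9 on one side and C3 on the other. The calculation gives that at 47% of the stretch of the path in which the bonds change the electronic energy at B3LYP-D3(BJ)/def2-SVP in the gas phase is 55.6 kcal/mol above the minimum at the reactant end of the path, with C8-N9 at 1.54 Å (bond order 0.79), C3-C8 at 1.84 Å (0.58). For the position of this point, judged by how far the bond changes have come, the transition state is central. Which of the two bonds at C8 has come further there? According to the calculation, C8-N9 is further along than C3-C8 at the transition state. Do the changes fall into separate parts of the path? The calculation finds that along the path the bonds change in one stage.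

How high is the climb? For the path itself the calculation gives a barrier of 55.6 kcal/mol in electronic energy above the minimum at the reactant end of the path at B3LYP-D3(BJ)/def2-SVP in the gas phase. On the same geometries the second method gives a barrier of 57.8 kcal/mol in electronic energy above the minimum at the reactant end of the path at ωB97M-V/def2-TZVP//B3LYP-D3(BJ)/def2-SVP in the gas phase.

Next, look beyond the top, toward the product end, again at the distances from C8 to N9 and to C3. The calculation shows that at 75% of the stretch of the path in which the bonds change the electronic energy at B3LYP-D3(BJ)/def2-SVP in the gas phase is 36.8 kcal/mol above the minimum at the reactant end of the path, with C8-N9 at 1.44 Å (bond order 0.96), C3-C8 at 2.57 Å (0.03).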